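`C[Si](C)(C)[C@:8]12[CH:5]=[CH:9][C@H:6]([O:4][C:10]1=O)[C:11](C(F)F)=[CH:7]2`

Notes to self on the silyl lactone step. C8 carries the trimethylsilyl group and is bonded to the carbonyl carbon C10. C6 carries one hydrogen and is bonded to the ring oxygen O4, and O4 is bonded to C10. C11, the ring neighbour of C6, carries the difluoromethyl group and is drawn double to C7, and C7 is bonded to C8. On the other side C8 is bonded to C5, C5 is drawn double to C9, and C9 is bonded to C6. So C8 and C6 are the two bridgeheads, with C10 and O4 spanning them.

The reaction as drawn: `C[Si](C)(C)[C@:8]12[CH:5]=[CH:9][C@H:6]([O:4][C:10]1=O)[C:11](C(F)F)=[CH:7]2>>C[Si](C)(C)[c:8]1[cH:5][cH:9][cH:6][c:11](C(F)F)[cH:7]1.O=[C:10]=[O:4]`. The step drawn here, read from left to right, is a retro-Diels-Alder loss of carbon dioxide from the bicyclic adduct of a 2-pyrone and an alkyne. Two bonds break, C8-C10 and C6-O4. C10 and O4 leave with the carbonyl oxygen as `O=C=O`, and the six remaining carbons make up the ring of `C[Si](C)(C)[c:8]1[cH:5][cH:9][cH:6][c:11](C(F)F)[cH:7]1`, with the silyl group still on C8 and the difluoromethyl group still on C11.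

The forecaster reasoned that C6-O4 and C8-C10 would break in one concerted passage over a single saddle with no intermediate. The forecaster judged C6-O4 to be the weaker and more polar bond. It thought that positive charge at C6 could spread over C9 and C5 as that bond stretched, but it was mistaken about C9: allylic resonance carries the charge to the far carbon, C5, and not to the middle one. It argued that breaking C8-C10 first would leave an unfavourable acyl cation. So C6-O4 should run ahead of C8-C10. The forecaster pictured a very large driving force from the release of a benzene ring. The transition state should therefore come early and resemble the reactant. The forecaster judged the barrier from the moderate heating that this loss of carbon dioxide should need.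

Now the path itself. Conventions: unless something else is named, an energy here is an electronic energy at B3LYP-D3(BJ)/def2-SVP in the gas phase, and a barrier is counted from the minimum at the reactant end of the path. The bond orders are of Wiberg's kind, in the IAO basis and the charges are IAO charges.

The bonds to look at are C6-O4 and C8-C10: at 26% of the stretch of the path in which the bonds change the electronic energy at B3LYP-D3(BJ)/def2-SVP in the gas phase is 13.4 kcal/mol above the minimum at the reactant end of the path, with C8-C10 at 1.71 Å (bond order 0.72), C6-O4 at 1.83 Å (0.57).

Where does the transition state lie? The transition state lies at 34% of the stretch of the path in which the bonds change. For the saddle's place, the blind forecast that the transition state would be early holds: the two breaking bonds have made 39% of their change in bond order at the transition state, on average: by that measure (under 40% early, over 60% late) it is early; where it lies on the way, in per cent of the stretch, is another measure.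

Do C6-O4 and C8-C10 change together or one after the other? C6-O4 reaches half of its change at 35% of the stretch of the path in which the bonds change, and C8-C10 reaches half of its change at 49% of that stretch. At the saddle itself, C6-O4 is further along than C8-C10 at the transition state. The blind forecast that C6-O4 would change before C8-C10 along the path has the numbers leaning in its favour: they put C6-O4 ahead, though not by enough on every measure for a firm call.

How high is the saddle? The calculation gives a barrier in electronic energy above the minimum at the reactant end of the path at ωB97M-V/def2-TZVP//B3LYP-D3(BJ)/def2-SVP in the gas phase that comes to 19.2 kcal/mol. Beside it stands a barrier in electronic energy above the minimum at the reactant end of the path at B3LYP-D3(BJ)/def2-SVP in the gas phase that comes to 14.3 kcal/mol. The blind forecast of 28.0 kcal/mol for the barrier in electronic energy above the minimum at the reactant end of the path at B3LYP-D3(BJ)/def2-SVP in the gas phase was 13.7 kcal/mol too high.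

As for the shape of the path, the blind forecast that the path would run in one stage holds: the path runs in one stage.

Next stop, C8-C10 and C6-O4 again: at 73% of the stretch of the path in which the bonds change the electronic energy at B3LYP-D3(BJ)/def2-SVP in the gas phase is 6.4 kcal/mol below the minimum at the reactant end of the path, with C8-C10 at 2.14 Å (bond order 0.21), C6-O4 at 2.21 Å (0.08). At 73% of that stretch the path is not yet at its end: the energy there lies 46.9 kcal/mol above the minimum at the product end of the path. Overall, the step has a reaction energy of -53.3 kcal/mol in electronic energy between the minima at the two ends of the path at B3LYP-D3(BJ)/def2-SVP in the gas phase.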